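In the step `C=[C:7](C)[CH:5](N(N)N)[OH:9]>>C=[CH:7]C.NN(N)[CH:5]=[O:9]`, which bonds change, how far and in which direction is the barrier corrected, and what margin belongs on a further step of its class?

The bonds change in a ring of four reacting atoms at the saddle point: C7, C5, O9 and H9. The class of this step gathers steps that start from one molecule, drawn from two public data sets and recomputed at one level, in each of which, as here, a carbon-hydrogen bond forms, a carbon-carbon bond breaks, a hydrogen-oxygen bond breaks and a carbon-oxygen single bond becomes a double bond. Of a structure only the changing bonds, and which of them have an atom in common, decide on membership; 10 non-hydrogen atoms is the largest member's size.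

The reactant `C=[C:7](C)[CH:5]([OH:9])N(N)N` is a single neutral molecule, and no atom in the drawing carries a formal charge. Its centre is C5, a saturated carbon with four neighbours: one hydrogen, the hydroxyl oxygen O9, which bears H9, a nitrogen, and C7. The oxygen and the nitrogen stand on the same carbon. That nitrogen bears no hydrogen of its own and carries two amino groups. C7 is an alkene carbon, with a methyl group and a double bond to a methylene end. In this step C7-H9 forms, H9-O9 breaks, C7-C5 breaks and C5-O9 rises to a double bond. One molecule becomes two. New in `C=[CH:7]C`, propene, is the former H9 on C7, in the place that C5 held. New in `NN(N)[CH:5]=[O:9]`, a formamide with two amino groups on its nitrogen, is the carbon-oxygen double bond at C5, whose O9 now bears no hydrogen.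

Both barriers count from the minimum at the reactant end of the path, at B3LYP-D3(BJ)/def2-SVP in the gas phase, with geometries and harmonic frequencies of that level; in this class one molecule passes through the saddle point. The energy that vibrations keep at absolute zero, the zero-point energy, differs between starting point and saddle point: that difference is added to the electronic barrier. This step's barrier goes from 68.0 kcal/mol in electronic energy to 62.9 kcal/mol with zero-point energy: by -5.1 kcal/mol. Four in five of 191 counted steps of the class show a correction from -5.7 kcal/mol to -3.9 kcal/mol, median -4.9 kcal/mol; this step's correction lies inside that range. To estimate a further step of this class, take 4.9 kcal/mol off its electronic barrier and expect to be within 1.0 kcal/mol, as for at least four in five counted steps. What the median correction gives here, 63.1 kcal/mol, misses the computed 62.9 kcal/mol by 0.2 kcal/mol: inside the margin.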